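Bonds to make and break in `C[C:7](=[O:9])[SiH2:8]c1cccc(F)c1>>C[C:7][O:9][SiH2:8]c1cccc(F)c1`: Si8-O9 forms, Si8-C7 breaks. The step drawn here, read from left to right, is a 1,2-shift of silicon from carbon to oxygen in an acylsilane. Left side first: the reactant is the acylsilane, with C7 as its carbonyl carbon. C7 carries a methyl group, a double bond to O9 and a single bond to Si8. O9 is terminal here, bonded to C7 alone. Si8 carries two hydrogens and a benzene ring, so it has four bonds, and the ring has a fluorine meta to the carbon that holds Si8. Right side: the product is a carbene with a silyloxy group on it. C7 has just two bonds as drawn, one to the methyl carbon and one to O9, and it carries no hydrogen. Every formal charge on both sides is zero. O9 now bridges C7 and Si8 through two single bonds. C7-O9 drops to a single bond. Si8 again has four bonds, with O9 in the place that C7 held on the left. One set of geometries, optimised at B3LYP-D3(BJ)/def2-SVP, serves both levels; each reaction energy is taken between the reactant and the product, each at its lowest located minimum; all energies are electronic energies in the gas phase. At B3LYP-D3(BJ)/def2-SVP this step's reaction energy is 34.2 kcal/mol; at ωB97M-V/def2-TZVP it is 27.5 kcal/mol; the shift is -6.7 kcal/mol. In this class, with 105 steps counted, the shift has a median of -6.6 kcal/mol, eight of ten from -6.9 kcal/mol to -6.3 kcal/mol; this step, one of those counted, lies inside that span. As to a further step of the class, take 6.6 kcal/mol off the value at B3LYP-D3(BJ)/def2-SVP, and the result estimates that step's reaction energy at ωB97M-V/def2-TZVP, with a margin of 0.3 kcal/mol, that span's farthest reach from its median; the margin is on the shift between the two levels alone, not on how accurate either level is. This step by the rule: 34.2 kcal/mol less 6.6 kcal/mol comes to 27.6 kcal/mol; at ωB97M-V/def2-TZVP the calculation gives 27.5 kcal/mol, a gap of 0.1 kcal/mol, inside the margin.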